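A: The forecaster had the structures, the bonds that change, the level and the medium, and it had no number of the calculation.

B: Show me the step.

A: As drawn, it reads `N1(Cc2cccc(C)c2OC1)[c:2]1ccc2[c:8]([cH:1]1)oc(-c1ccccc1)cc2=O.[CH3:7]>>c1c2CN([C:2]3[C@@H:1]([CH3:7])[C:8]4C(=CC=3)C(C=C(O4)c3ccccc3)=O)COc2c(cc1)C`. The step is an addition of a small carbon radical to a ring carbon of a six-membered aromatic ring.

B: What stands around the attacked carbon?

A: In the substrate C1 carries one hydrogen and sits between C2 and C8. C2 bears the ring nitrogen, and C8 bears the ring oxygen. The methyl carbon is C7, and the one bond that forms is C1-C7.

B: What did the forecaster make of that site?

A: The forecaster judged the site unusually favourable for an arene. The forecaster reasoned that spin should gather on C2 and C8 in the adduct. It reasoned that the lone pairs of the nitrogen and the oxygen should stabilise the incipient radical. It judged the methyl radical a weaker match for this position but expected some delocalisation into the carbonyl-bearing ring.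

B: And the height of the barrier?

A: It expected an electronic barrier slightly below that of plain benzene. It argued that the entropy penalty of joining two species should dominate the free barrier.

B: What about the new bond at the transition state?

A: The forecaster reasoned that the addition should be exothermic and should disturb the ring, so the transition state should be early to moderately early. It expected the forming bond to stay long there.

B: Then let us turn to the calculation.

A: The measure is gas-phase free energy (1 atm, 298 K, low modes treated after Grimme), from the separated molecules. Behind the energies and coordinates stands OrbMol v2, a neural network potential.

B: How high is the climb?

A: The computation gives a barrier of 17.6 kcal/mol. The blind guess of 15.5 kcal/mol for the barrier came out 2.1 kcal/mol too low. The path started from a single starting conformer.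

B: And the balance between the two sides of the step?

A: The step comes with a -6.4 kcal/mol reaction energy, between the separate, relaxed molecules of the two sides.

B: Which distances describe the ring around C1?

A: The reactant has C8-C1 measuring 1.39 Å at the start of the path and a C2-C1 distance of 1.39 Å at the path's reactant end. The saddle point shows C8-C1 of length 1.42 Å at the saddle and a C2-C1 distance of 1.41 Å in the transition state. The product has C8-C1 of length 1.50 Å at the product end of the path, a C2-C1 distance of 1.51 Å at the path's product end and a C1-C7 distance of 1.54 Å at the path's end.

B: And the new bond at the transition state?

A: The optimised structure there has a C1-C7 distance of 2.18 Å in the transition state. The forecast of 2.30 Å for C1-C7 proved 0.12 Å too long. The potential stands in for ωB97M-V in def2-TZVPD. A correction fitted to DFT on like steps raised the energy of the separated reactants by four tenths of a kcal/mol.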